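`C#[C:4][CH2:5][CH:1](O)[OH:3]`

The bonds to make and break sit at C1, O3, C4 and C5 of `C#[C:4][CH2:5][CH:1](O)[OH:3]>>O[CH:1]=[CH2:5].C#[C:4][OH:3]`. A carbon-oxygen bond forms, a carbon-carbon bond breaks, a carbon-oxygen bond breaks and a carbon-carbon single bond becomes a double bond: this step and the other members of its class, steps that start from one molecule, taken from two public data sets and computed anew, share this pattern of bonds. Membership goes by the changing bonds and by which of them share an atom, not by what else the molecule bears; the largest member has 10 non-hydrogen atoms.

The one reactant is a chain of four carbons with a terminal triple bond at one end and two hydroxyl groups on the carbon at the other end. C1 is that carbon: it bears a hydrogen, the two hydroxyl groups and C5, and O3 is the oxygen of one of those hydroxyl groups. C5 is a methylene carbon, the link between C1 and C4. C4 is the inner carbon of the triple bond and bears no hydrogen. O3-C4 forms, and O3 takes its hydrogen along to C4. C1-O3 breaks. C5-C4 breaks, which splits the chain. C1-C5 rises to a double bond. At the saddle point the reacting atoms C1, C5, C4 and O3 form a ring of four atoms. Two molecules are the products. One is the enol `[CH2:5]=[CH:1]O`, and the new bond there is the double bond C1-C5: C1 now bears a hydrogen and the remaining hydroxyl group, and C5 bears two hydrogens. The other is the alkynol `C#[C:4][OH:3]`, and the new bond there is O3-C4: C4 now bears the hydroxyl group of O3 next to its triple bond.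

Gas phase, electronic energies, barriers from the minimum at the reactant end of the path; the geometries come from B3LYP-D3(BJ)/def2-SVP. The barrier of this step: 79.5 kcal/mol at B3LYP/def2-SVP; 78.8 kcal/mol at B3LYP-D3(BJ)/def2-SVP; the move, -0.7 kcal/mol. The class's own record, 343 steps computed alike: a median move of -0.1 kcal/mol, eight of ten from -0.8 kcal/mol to +0.4 kcal/mol: this step lies inside that span. A small median move, -0.1 kcal/mol: the allowance is what to mind; for a next step computed alike expect the barrier at B3LYP-D3(BJ)/def2-SVP within 0.7 kcal/mol of its barrier at B3LYP/def2-SVP plus the class's median: of the steps counted, eight of ten or more bear that out. Left as it stands, this step's 79.5 kcal/mol at B3LYP/def2-SVP lies 0.7 kcal/mol from its barrier at B3LYP-D3(BJ)/def2-SVP; adding the median gives 79.4 kcal/mol and leaves 0.6 kcal/mol: within the allowance. This step is one of the 343 steps counted.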